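Bonds to make and break in `O=[C:4]=[NH:1].C#[C:6]/[C:7](CC)=[N:8]\[H]>>C#[C:6][C:4](=O)[NH2:1].CC[C:7]#[N:8]`: C4-C6 and N1-H8 form, C7-C6 and N8-H8 break. I read the atoms off one by one. C6, an alkyne carbon, sits on C7 in the imine and ends on C4, the carbon between N1 and the oxygen. H8 sits on N8 and ends on N1. C4-N1 drops to a single bond. C7-N8 is drawn double on the left and triple on the right. The ethyl group stays on C7. So one molecule gives up its alkyne arm and its hydrogen, and the other takes both. At the saddle point the reacting atoms form a ring of six atoms: C4, C6, C7, N8, H8 and N1.

I work with one set of geometries. The saddle point and the minima on both sides were optimised at B3LYP-D3(BJ)/def2-SVP. Every other level is a single point on those structures. How high is the barrier at each level? How far does each number lie from that of the geometry's own level?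

Now I need an energy. What follows is electronic energy at B3LYP-D3(BJ)/def2-SVP in the gas phase wherever nothing else is named, with each barrier counted from the separated molecules. The calculation gives a barrier of 44.6 kcal/mol in electronic energy above the separated molecules at B3LYP-D3(BJ)/def2-SVP in the gas phase.

I keep the basis set and change the functional. That step yields a barrier of 49.3 kcal/mol in electronic energy above the separated molecules at B3LYP/def2-SVP//B3LYP-D3(BJ)/def2-SVP in the gas phase. Now I change the functional and the basis set. Here I find a barrier of 54.5 kcal/mol in electronic energy above the separated molecules at M06-2X/def2-TZVP//B3LYP-D3(BJ)/def2-SVP in the gas phase. I keep that basis set and take one more functional. This one yields a barrier of 55.5 kcal/mol in electronic energy above the separated molecules at ωB97M-V/def2-TZVP//B3LYP-D3(BJ)/def2-SVP in the gas phase.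

Now the two sides of the reaction, in the same order. I begin with a -2.8 kcal/mol reaction energy in electronic energy between the separate, relaxed molecules of the two sides at B3LYP-D3(BJ)/def2-SVP in the gas phase. Next comes a -3.8 kcal/mol reaction energy in electronic energy between the separate, relaxed molecules of the two sides at B3LYP/def2-SVP//B3LYP-D3(BJ)/def2-SVP in the gas phase. Then I have a -5.5 kcal/mol reaction energy in electronic energy between the separate, relaxed molecules of the two sides at M06-2X/def2-TZVP//B3LYP-D3(BJ)/def2-SVP in the gas phase. The remaining level yields a -5.5 kcal/mol reaction energy in electronic energy between the separate, relaxed molecules of the two sides at ωB97M-V/def2-TZVP//B3LYP-D3(BJ)/def2-SVP in the gas phase.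

Back to the barrier, one level at a time. For the change of functional alone, in electronic energy in the gas phase, the change from B3LYP-D3(BJ)/def2-SVP to B3LYP/def2-SVP//B3LYP-D3(BJ)/def2-SVP raises the barrier, counted from the separated molecules, by 4.8 kcal/mol. For the next level, in electronic energy in the gas phase, the change from B3LYP-D3(BJ)/def2-SVP to M06-2X/def2-TZVP//B3LYP-D3(BJ)/def2-SVP raises the barrier, counted from the separated molecules, by 9.9 kcal/mol. For the remaining one, in electronic energy in the gas phase, the change from B3LYP-D3(BJ)/def2-SVP to ωB97M-V/def2-TZVP//B3LYP-D3(BJ)/def2-SVP raises the barrier, counted from the separated molecules, by 10.9 kcal/mol.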